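`C[C:3](=[O:6])[CH:10]=[C:4]=[O:5].C[C:7](C(F)F)=[O:1]>>C[C:3]1=[CH:10][C:4](=[O:5])[O:1][C@:7](C)(C(F)F)[O:6]1`

`C[C:3](=[O:6])[CH:10]=[C:4]=[O:5].C[C:7](c1cccc(C(F)(F)F)c1)=[O:1]>>C[C:3]1=[CH:10][C:4](=[O:5])[O:1][C@:7](C)(c2cccc(C(F)(F)F)c2)[O:6]1`

The pair shown is made of two reactions of a single class: from left to right as drawn, a [4+2] cycloaddition of an alpha-oxoketene with a carbonyl compound to a 1,3-dioxin-4-one each time.

Both reactions have the same alpha-oxoketene on the left-hand side: C3 carries a methyl group and the carbonyl oxygen O6 and is joined through C10 to the ketene carbon C4, which bears O5. Its partner in each case is a carbonyl compound whose carbon C7 carries a methyl group and is double-bonded to O1. The right-hand side of each reaction is a single molecule, built on a six-membered ring with two oxygen atoms in it. In both members, O6-C7 is a new bond and C4-O1 is a new bond, and these two close the ring, with O5 outside it on C4. None of the bonds of the left-hand side is gone. C7-O1 drops to a single bond, O6-C3 drops to a single bond, C10-C4 drops to a single bond, and C3-C10 rises to a double bond. The one group that is changed stands on C7, an atom whose bonds change. The difluoromethyl member has a difluoromethyl group there, its fluorine-bearing carbon bonded directly to C7. The 3-(trifluoromethyl)phenyl member has a phenyl ring bonded to C7 through one ring carbon, with the trifluoromethyl group further off, at the meta position of that ring. On the left-hand side this group sits on the carbonyl carbon; on the right-hand side it sits on the ring carbon between O1 and O6.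

Neither the kind of energy nor the medium changes: each number is an electronic reaction energy in the gas phase; the structures of reactants and products were optimised once, at B3LYP-D3(BJ)/def2-SVP, and both levels use them; a difference of 1.0 kcal/mol or less is too close to call; above that, the lower reaction energy is the more negative or less positive one; for both members the reaction energy is taken between the separate, relaxed molecules of the two sides, right-hand side less left-hand side.

The difluoromethyl member has a reaction energy of -32.9 kcal/mol at B3LYP-D3(BJ)/def2-SVP, the 3-(trifluoromethyl)phenyl member one of -29.4 kcal/mol, so that the difluoromethyl member lies 3.5 kcal/mol lower.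

Taken at B3LYP-D3(BJ)/def2-TZVP, the reaction energy is -24.2 kcal/mol in the difluoromethyl member's case and -22.1 kcal/mol in the 3-(trifluoromethyl)phenyl member's: a difference of 2.1 kcal/mol, and the difluoromethyl member lies lower.

On paper, the 3-(trifluoromethyl)phenyl member's reaction forwards and the difluoromethyl member's backwards add up to an exchange, whose energy is the 3-(trifluoromethyl)phenyl member's reaction energy less the difluoromethyl member's.

The difluoromethyl member's reaction energy shifts by +8.7 kcal/mol between B3LYP-D3(BJ)/def2-SVP and B3LYP-D3(BJ)/def2-TZVP; the 3-(trifluoromethyl)phenyl member's shifts by +7.3 kcal/mol; the difference was +3.5 kcal/mol and becomes +2.1 kcal/mol: a change of 1.4 kcal/mol.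

For 824 pairs from 468 reactions of the class, signs aside, the median is 7.5 kcal/mol for a reaction energy's shift and 0.5 kcal/mol for a difference's change, and 1.0 kcal/mol bounds the change in eight pairs out of ten; 551 pairs can be ranked at B3LYP-D3(BJ)/def2-SVP, and at B3LYP-D3(BJ)/def2-TZVP the ranking is unchanged in 502, reversed in none and lost, as too close, in 49; this pair was itself counted.

If the pair is a new one of this class, the difference at B3LYP-D3(BJ)/def2-SVP is kept as the estimate at B3LYP-D3(BJ)/def2-TZVP, with 1.0 kcal/mol either way covering eight cases out of ten; of the 551 ranked pairs the ranking survives in 502; the 0.5 kcal/mol of a difference compares with 7.5 kcal/mol for a reaction energy on its own: at least double; agreement between the two settings is counted; the accuracy of either level is a separate matter.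

Carried over unchanged, this pair's difference would be off by 1.4 kcal/mol, outside the 1.0 kcal/mol allowed; the ranking is the same both times: the difluoromethyl member lies lower at B3LYP-D3(BJ)/def2-SVP and at B3LYP-D3(BJ)/def2-TZVP.

How often such an estimate holds was counted on some computed cases of the class; for further cases it may hold less often.

For steps of this kind the more reliable ωB97M-V/def2-TZVP puts the reaction energy about 6 kcal/mol lower than B3LYP-D3(BJ)/def2-TZVP does.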